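Let us start at the reactant end, with `C/C=C(C)/[O+]=[CH:2]\[NH:8][O-:1]` on the board and nothing moving yet. We have a chain. The butenyl group hangs on a positively charged oxygen, that oxygen is drawn with a double bond to C2, C2 carries one hydrogen and a single bond to N8, and N8 carries its own hydrogen and the negatively charged O1. So the two formal charges sit in one molecule, with C2 and N8 between the two oxygens.

Now the product, `C/C=C(\C)O[CH:2]1[O:1][NH:8]1`. The charges are gone, the ether oxygen is neutral and singly bonded to C2, and C2, O1 and N8 make a ring of three atoms. As drawn, just one new bond is needed: C2-O1 forms. The reacting atoms at the saddle point are those same three, a ring of three atoms.

What do we want to know? Where on the way does the transition state lie? How high is it? Does the closure pass through a resting place, or does it go through in one sweep? And how do the length and the bond order of the new bond stand at given points along the way?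

Before we quote anything we fix our conventions: the bond orders are of Wiberg's kind, in the IAO basis and the charges are IAO charges. For the energies, the level is B3LYP-D3(BJ)/def2-SVP in the gas phase and the energies are given in electronic energy, unless something else is named; a barrier is counted from the minimum at the reactant end of the path.

On the question of a resting place, the path runs in one stage. We mark off on the board the stretch of the path in which the bonds change, and we ask where the saddle point belongs on that ruler. The calculation places it for us: the transition state lies at -5% of the stretch of the path in which the bonds change. And judged by how far the bond changes have come, the transition state is early.

Now the height. For the ring closure the calculation gives a barrier of 44.9 kcal/mol in electronic energy above the minimum at the reactant end of the path at B3LYP-D3(BJ)/def2-SVP in the gas phase. Beside it we write the second value, a barrier of 40.8 kcal/mol in electronic energy above the minimum at the reactant end of the path at ωB97M-V/def2-TZVP//B3LYP-D3(BJ)/def2-SVP in the gas phase.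

Then we walk on toward the product and keep our eyes on the gap between the anionic oxygen and the carbon. How much of a bond is there around the middle of the stretch? As a marker for the new bond, the calculation finds that C2-O1 reaches half of its change at 42% of the stretch of the path in which the bonds change. A little beyond that marker we stop and look at the three atoms: 53% into the stretch of the path in which the bonds change, the electronic energy at B3LYP-D3(BJ)/def2-SVP in the gas phase stands at 28.6 kcal/mol above the minimum at the reactant end of the path; C2-O1 is 1.73 Å long (bond order 0.69).

What remains to look at is the end of the stretch, where the ring of three atoms is close to its drawn form. What distance separates oxygen and carbon there, and where does the energy stand relative to our open chain? The calculation shows that 91% into that stretch the energy stands at 11.6 kcal/mol; C2-O1 is 1.49 Å long (bond order 0.87).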